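Look at this reaction with me: `CCC[C:10](=[C:8]=[O:9])[C:7](C)=[O:2].FC(F)(F)[CH:4]=[O:6]>>CCC[C:10]1=[C:7](C)[O:2][C@@H:4](C(F)(F)F)[O:6][C:8]1=[O:9]`. The forecaster thought of one atom before all others: the central ketene carbon C8, which it expected to be strongly electrophilic. Before we follow that thought, what stands on the page?

As drawn, from left to right, this step is a [4+2] cycloaddition of an alpha-oxoketene with a carbonyl compound to a 1,3-dioxin-4-one. Partner A is `CCC[C:10](=[C:8]=[O:9])[C:7](C)=[O:2]`, which bears O2, C7, C8, O9 and C10, and partner B is `[O:6]=[CH:4]C(F)(F)F`, which bears C4 and O6.

Read the labels with care. O2 is the ketone oxygen on C7, and C8 is the ketene carbon that carries O9. C10 bears the propyl group and joins C7 to C8. C4 is the aldehyde carbon with its trifluoromethyl group, and O6 is its oxygen. Two bonds form, O2-C4 and C8-O6. The product is drawn with a six-membered ring. C7-C10 rises to a double bond. O2-C7 drops to a single bond, C10-C8 drops to a single bond, and C4-O6 drops to a single bond. C8-O9 is drawn double on both sides.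

The forecaster reasoned next that the lone pair of the aldehyde oxygen O6 could attack C8 with little orbital twisting. From this the forecaster concluded that C8-O6 would be the leading bond. The forecaster expected the trifluoromethyl group to strip electron density from C4, and it argued that O2 would engage C4 appreciably. How would the energy run? The forecaster expected a clearly exothermic step, since two carbon-oxygen sigma bonds would replace a cumulene pi bond and a carbonyl pi bond. It reasoned that the transition state should then sit early, with the forming bonds stretched beyond their final lengths. The forecaster inferred a figure for the barrier from that profile, and it guessed a length for each forming bond.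

What do you find at the saddle point? The optimised structure has O2-C4 measuring 1.96 Å at the transition state. The forecast of 2.25 Å for O2-C4 was 0.29 Å too long. Turn to the other new bond and you meet C8-O6 measuring 2.10 Å. The forecast of 1.90 Å for C8-O6 was 0.20 Å too short. Side by side, C8-O6 at the transition state, 2.10 Å, is longer than O2-C4, 1.96 Å. Where do the two distances end up? The finished ring has O2-C4 measuring 1.40 Å at the product end of the path and C8-O6 measuring 1.38 Å.

Now a word on the yardstick: by bond order is meant the Wiberg bond order in the IAO basis, by charge the IAO charge, at B3LYP-D3(BJ)/def2-SVP. The saddle point carries an O2-C4 bond order of 0.31 at the transition state and a C8-O6 bond order of 0.20. In terms of progress, O2-C4 stands at 30% of its change in bond order, and C8-O6 stands at 20% of its change in bond order. The forecast that C8-O6 would be the leading bond does not hold: O2-C4 is ahead. The two forming bonds have made 25% of their change in bond order on average, and the structure has a synchronicity of 0.79 at the transition state. Concerning the position along the path, the blind forecast that the transition state would be early holds: this is an early transition state.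

And the rest of the framework? Partner A brings a C7-C10 bond order of 1.24 at the transition state, an O2-C7 bond order of 1.54 and a C10-C8 bond order of 1.40. Alongside them stand a C4-O6 bond order of 1.62 and a C8-O9 bond order of 2.10. Along the path the bonds change in one stage.

Which way does charge move between the partners? Partner A has given up 0.10 e of charge at the transition state, and partner B has taken up 0.10 e of charge at the transition state. Now watch the atoms one at a time. On O2 the calculation has a charge of -0.48 e on O2 at the reactant end of the path and then a charge of -0.41 e on O2 at the transition state. O6 shows a charge of -0.35 e on O6 at the reactant end of the path and then a charge of -0.44 e on O6 at the transition state. C8 carries a charge of 0.50 e on C8 at the reactant end of the path and then a charge of 0.50 e on C8 at the transition state. C4 carries a charge of 0.24 e on C4 at the reactant end of the path and then a charge of 0.24 e on C4 at the transition state. What of the frontier orbitals? The gap from the HOMO of partner B to the LUMO of partner A at B3LYP-D3(BJ)/def2-SVP, 6.9 eV, is larger than the gap from the HOMO of partner A to the LUMO of partner B at B3LYP-D3(BJ)/def2-SVP, 4.5 eV.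

Last come the energies. For these, unless something else is named, an energy here is an electronic energy at ωB97X-D/def2-TZVP on geometries from B3LYP-D3(BJ)/def2-SVP in the gas phase, and a barrier is counted from the separated molecules. Across the whole step the calculation arrives at a -31.4 kcal/mol reaction energy in electronic energy between the separate, relaxed molecules of the two sides at ωB97X-D/def2-TZVP//B3LYP-D3(BJ)/def2-SVP in the gas phase. And how high is the climb? Keeping the structures of the saddle point and of the minima on both sides as B3LYP-D3(BJ)/def2-SVP gave them, the barrier in electronic energy above the separated molecules in the gas phase is 6.4 kcal/mol at B3LYP/6-31G(d), 6.0 kcal/mol at M06-2X/6-311+G(d,p) and 7.8 kcal/mol at ωB97X-D/def2-TZVP. The blind forecast of 11.0 kcal/mol for the barrier in electronic energy above the separated molecules at ωB97X-D/def2-TZVP//B3LYP-D3(BJ)/def2-SVP in the gas phase was 3.2 kcal/mol too high.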